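`C[c:5]1[n:6][n:10][cH:4][n:9][n:7]1.C[C:8](C)=[CH2:11]>>C[C@:5]12[N:6]=[N:10][C@H:4]([N:9]=[N:7]1)[C:8](C)(C)[CH2:11]2`

`C[c:5]1[n:6][n:10][cH:4][n:9][n:7]1.C[C:8](CO)=[CH2:11]>>C[C@@:5]12[N:6]=[N:10][C@@H:4]([N:9]=[N:7]1)[C@@:8](C)(CO)[CH2:11]2`

One class holds both reactions shown: taken from left to right as drawn, either one is a Diels-Alder reaction of an azine with an alkene or allene.

The methyl member and the hydroxymethyl member start from the same left-hand molecule, a six-membered ring of four nitrogens and two carbons, with a methyl group on C5 and a hydrogen on C4. In the methyl member its partner is an alkene whose C8 carries two methyl groups and whose C11 is a methylene end. In the hydroxymethyl member the partner has one methyl group and one hydroxymethyl group on C8. The right-hand side of each reaction is a single molecule, a cage in which C5 and C4 are bridged three ways: through N6 and N10, through N7 and N9, and through C11 and C8. Two bonds form, C5-C11 and C4-C8, the same two in both reactions. No pair of atoms comes apart: what is gone is the alkene's double bond, C11-C8 dropping to a single bond. In the ring, C5-N6, C5-N7, N9-C4 and N10-C4 each drop to a single bond, while N6-N10 and N7-N9 each rise to a double bond. The one changed group is the hydroxymethyl group that replaces a methyl group. It sits directly on C8, an atom that takes a new bond, on the left-hand side and on the right-hand side alike.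

Right-hand side less left-hand side, taken between the separate, relaxed molecules of the two sides: that is either member's reaction energy; the four reaction energies are electronic energies, computed at B3LYP-D3(BJ)/def2-SVP; the four numbers rest on the structures optimised in the gas phase; a difference of 1.0 kcal/mol or less is too close to call; above that, the lower reaction energy is the more negative or less positive one.

In the gas phase the methyl member shows a reaction energy of -21.1 kcal/mol, the hydroxymethyl member one of -24.4 kcal/mol: a difference of 3.3 kcal/mol, and the hydroxymethyl member lies lower.

For the reaction energy in a conductor-like polarizable continuum model of toluene the calculation returns -20.7 kcal/mol for the methyl member and -22.9 kcal/mol for the hydroxymethyl member: the hydroxymethyl member is lower in reaction energy by 2.2 kcal/mol.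

Subtracting the methyl member's reaction energy from the hydroxymethyl member's gives the energy of a formal exchange: the hydroxymethyl member's reaction forwards, the methyl member's backwards.

The methyl member's reaction energy shifts by +0.4 kcal/mol between the gas phase and the conductor-like model of toluene; the hydroxymethyl member's shifts by +1.5 kcal/mol; the difference was -3.3 kcal/mol and becomes -2.2 kcal/mol: a change of 1.1 kcal/mol.

For this class the count runs over 319 pairs, which draw on 277 reactions: a pair's difference changes by a median of 0.4 kcal/mol, against 0.9 kcal/mol for a reaction energy alone, both as sizes; in eight pairs out of ten the change is 0.7 kcal/mol or less; for the 233 pairs that can be ranked in the gas phase, the ranking in the conductor-like model of toluene is the same in 217, reversed in none and too close to call in 16; the pairs counted for the class include this pair.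

In the case of one more pair from this class, no correction is applied: the difference in the gas phase is taken over in the conductor-like model of toluene, and eight times out of ten that misses by 0.7 kcal/mol or less; the ranking is kept in 217 of 233 ranked pairs; for a single reaction energy the median shift is 0.9 kcal/mol: at least twice a difference's 0.4 kcal/mol; the 0.7 kcal/mol reflects how the differences scatter, not how accurate the continuum model is.

For this pair the rule is off by 1.1 kcal/mol, a miss outside the 0.7 kcal/mol that covers eight pairs in ten; and the hydroxymethyl member keeps the lower reaction energy from the gas phase to the conductor-like model of toluene.

How often such an estimate holds was counted on some computed cases of the class; for further cases it may hold less often.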